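The bonds to make in `C=C[C:6]#[N+:5][O-:9].N#CC[N:1]=[CH2:2]>>C=C[C:6]1=[N:5][O:9][CH2:2][N:1]1CC#N` are C6-N1 and O9-C2. No bond has to break outright; as drawn, N1-C2 drops to a single bond and C6-N5 drops to a double bond. As drawn, from left to right, this step is a 1,3-dipolar cycloaddition of a nitrile oxide to an imine.

Look at the partners. In the first, C6 carries the vinyl group and is joined to N5, which bears the positive charge and holds O9 with its negative charge. In the second, the nitrogen N1 carries a cyanomethyl group and C2 is a plain methylene end. The chain C6, N5, O9 closes onto the pair N1, C2, and the product `C=CC1=NOCN1CC#N` carries a ring of five atoms.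

What does it cost to get these two molecules over the pass? And when somebody quotes "the barrier", which of the several numbers for one saddle point belongs in the notebook?

Start with the plainest number. What follows is electronic energy at ωB97M-V/def2-TZVP on geometries from B3LYP-D3(BJ)/def2-SVP in the gas phase wherever nothing else is named, with each barrier counted from the separated molecules. The calculation gives the step a barrier of 11.4 kcal/mol in electronic energy above the separated molecules at ωB97M-V/def2-TZVP//B3LYP-D3(BJ)/def2-SVP in the gas phase. Every figure from here on belongs to the same saddle point and the same two partners.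

Now walk through the kinds of energy, one at a time. Zero-point energy is the vibrational energy that a molecule still holds at absolute zero. With it, the saddle point stands at a barrier of 12.6 kcal/mol in electronic energy with zero-point energy above the separated molecules at ωB97M-V/def2-TZVP//B3LYP-D3(BJ)/def2-SVP in the gas phase. Going from electronic energy to electronic energy with zero-point energy at B3LYP-D3(BJ)/def2-SVP in the gas phase raises the barrier, counted from the separated molecules, by 1.2 kcal/mol.

Enthalpy comes next, and the step shows a barrier of 11.9 kcal/mol in enthalpy above the separated molecules at ωB97M-V/def2-TZVP//B3LYP-D3(BJ)/def2-SVP in the gas phase. Going from electronic energy to enthalpy at B3LYP-D3(BJ)/def2-SVP in the gas phase moves the barrier, counted from the separated molecules, by 0.5 kcal/mol, which counts as about the same.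

Then comes free energy, first with plain harmonic vibrations, where the step has a barrier of 25.0 kcal/mol in free energy (harmonic, 1 atm) above the separated molecules at ωB97M-V/def2-TZVP//B3LYP-D3(BJ)/def2-SVP in the gas phase. Going from electronic energy to free energy (harmonic, 1 atm) at B3LYP-D3(BJ)/def2-SVP in the gas phase raises the barrier, counted from the separated molecules, by 13.6 kcal/mol. Swap the treatment of the low modes and the step carries a barrier of 25.6 kcal/mol in free energy (low modes after Grimme, 1 atm) above the separated molecules at ωB97M-V/def2-TZVP//B3LYP-D3(BJ)/def2-SVP in the gas phase.

The standard state is the remaining switch on this saddle point. On a molar footing, the harmonic figure becomes a barrier of 23.1 kcal/mol in free energy (harmonic, 1 M) above the separated molecules at ωB97M-V/def2-TZVP//B3LYP-D3(BJ)/def2-SVP in the gas phase, and the low-mode figure becomes a barrier of 23.8 kcal/mol in free energy (low modes after Grimme, 1 M) above the separated molecules at ωB97M-V/def2-TZVP//B3LYP-D3(BJ)/def2-SVP in the gas phase. Going from electronic energy to free energy (low modes after Grimme, 1 M) at B3LYP-D3(BJ)/def2-SVP in the gas phase raises the barrier, counted from the separated molecules, by 12.4 kcal/mol.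

So far the method has stayed put. Now hold the structures still and change the method. With the saddle point and the minima on both sides kept as optimised at B3LYP-D3(BJ)/def2-SVP, the barrier in electronic energy above the separated molecules in the gas phase comes to 6.7 kcal/mol at B3LYP-D3(BJ)/def2-SVP, 10.0 kcal/mol at B3LYP-D3(BJ)/def2-TZVP, 9.8 kcal/mol at PBE0-D3(BJ)/def2-TZVP, 10.4 kcal/mol at ωB97X-D/def2-SVP and 11.4 kcal/mol at ωB97M-V/def2-TZVP. Each change can also be read against the method that made the geometries. First, set against B3LYP-D3(BJ)/def2-SVP, B3LYP-D3(BJ)/def2-TZVP//B3LYP-D3(BJ)/def2-SVP raises the barrier, counted from the separated molecules, by 3.3 kcal/mol, both in electronic energy in the gas phase. Next, set against B3LYP-D3(BJ)/def2-SVP, PBE0-D3(BJ)/def2-TZVP//B3LYP-D3(BJ)/def2-SVP raises the barrier, counted from the separated molecules, by 3.1 kcal/mol, both in electronic energy in the gas phase. Likewise, set against B3LYP-D3(BJ)/def2-SVP, ωB97X-D/def2-SVP//B3LYP-D3(BJ)/def2-SVP raises the barrier, counted from the separated molecules, by 3.7 kcal/mol, both in electronic energy in the gas phase.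

Where does the step lead once the ring is closed? The step has a reaction energy of -30.3 kcal/mol in electronic energy between the minima at the two ends of the path at B3LYP-D3(BJ)/def2-SVP in the gas phase. The step has a reaction energy of -37.8 kcal/mol in electronic energy between the minima at the two ends of the path at ωB97M-V/def2-TZVP//B3LYP-D3(BJ)/def2-SVP in the gas phase.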